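Both reactions share one core, drawn here for the methoxy member with its reacting atoms labelled: `COc1cccc[c:7]1[O:4][C:8](SC)=[S:2]`. Ring carbon C7 carries O4, O4 is joined to C8, and C8 bears S2 as well as a methylthio group. The step as drawn is `COc1cccc[c:7]1[O:4][C:8](SC)=[S:2]>>COc1cccc[c:7]1[S:2][C:8](SC)=[O:4]`, and its counterpart is `CS[C:8](=[S:2])[O:4][c:7]1ccccc1[N+](=O)[O-]>>CS[C:8]([S:2][c:7]1ccccc1[N+](=O)[O-])=[O:4]`. In both, C7-S2 forms and C7-O4 breaks, while O4-C8 rises to a double bond and C8-S2 drops to a single bond. Sulfur S2 starts bonded to C8 alone and ends bonded to both C8 and C7; oxygen O4 starts bonded to C7 and C8 and ends bonded to C8 alone.

What differs is one group on the ring: a methoxy group in `COc1cccc[c:7]1[O:4][C:8](=[S:2])SC`, a nitro group in `CS[C:8](=[S:2])[O:4][c:7]1ccccc1[N+](=O)[O-]`. In each, this group stands on the ring carbon next to C7, an atom that swaps O4 for S2 as its partner. The group itself takes part in none of the drawn bond changes. Two matters stay open. How high is the barrier in each member? And where do the bonds at C7 stand at each transition state?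

Throughout, the level is ωB97M-V/def2-TZVP//B3LYP-D3(BJ)/def2-SVP in the gas phase, the energies are given in electronic energy and a barrier is counted from the reactant at its lowest located minimum, unless something else is named. Across the pair, from the methoxy member to the nitro member the barrier in electronic energy above the reactant at its lowest located minimum at ωB97M-V/def2-TZVP//B3LYP-D3(BJ)/def2-SVP in the gas phase goes down by 6.9 kcal/mol, from 43.1 kcal/mol to 36.2 kcal/mol.

Now the transition states. The group stands beside C7, and the next thing to ask about is the new bond at that carbon, C7-S2. How long is it in each member? C7-S2 at the transition state of the nitro member, 2.17 Å, is shorter than that bond at the transition state of the methoxy member, 2.31 Å. What of C7-O4, the bond that breaks at the same carbon? C7-O4 at the transition state of the nitro member, 1.76 Å, is shorter than that bond at the transition state of the methoxy member, 1.87 Å.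

Bond orders come next. The bond orders are of Wiberg's kind, in the IAO basis, at B3LYP-D3(BJ)/def2-SVP. On that scale, the mean share of their change in bond order that the two forming and breaking bonds have made at the transition state of the methoxy member, 53%, and that at the transition state of the nitro member, 55%, are about the same. How evenly do the two bonds change? The methoxy member has a synchronicity of 0.95 at the transition state of the methoxy member, and the nitro member has a synchronicity of 0.90 at the transition state of the nitro member. Where on the path does each saddle point stand? The transition state is central in both members.

Where does the step end? The reaction energy in electronic energy between the reactant and the product, each at its lowest located minimum at ωB97M-V/def2-TZVP//B3LYP-D3(BJ)/def2-SVP in the gas phase for the nitro member, -14.1 kcal/mol, is higher than that for the methoxy member, -15.3 kcal/mol.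

Does the distance at the transition state go along with the barrier here?

In this pair the lower barrier in electronic energy above the reactant at its lowest located minimum at ωB97M-V/def2-TZVP//B3LYP-D3(BJ)/def2-SVP in the gas phase goes with the shorter C7-O4 distance at the transition state.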